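Notes to self on `O[CH2:2][CH2:1][NH2:7].C[C:11](=[O:9])[CH:10](C)C>>[NH:7]=[CH2:1].C[C:11]([OH:9])=[C:10](C)C.O[CH3:2]`. Read the drawing before anything else. The amino alcohol `O[CH2:2][CH2:1][NH2:7]` has a hydroxyl group on C2 and the amino nitrogen N7 on C1, with H7 sitting on N7. The ketone `C[C:11](=[O:9])[CH:10](C)C` has the carbonyl carbon C11, its oxygen O9, and next to it C10, which carries two methyl groups and H10. The products are `C=N`, `CC(C)=C(C)O` and `CO`.

Bookkeeping of the bonds. H10-C2 forms and O9-H7 forms. C10-H10 breaks, N7-H7 breaks, C2-C1 breaks. On the ketone side C10-C11 rises to a double bond and C11-O9 drops to a single bond. On the amine side C1-N7 rises to a double bond. The reacting atoms close a ring of eight atoms at the transition state.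

What would one say with the structures alone? The forecaster reasoned that cutting an unactivated carbon-carbon single bond while a hydrogen is handed from one carbon to another should be intrinsically costly. It reasoned that the hydroxyl group on C2 would help only weakly, and that the lone pair on N7 would assist the cleavage by building the double bond to C1. The forecaster expected some help from the carbonyl next to C10-H10 and from the attraction between the two reactants, and it expected a very high barrier all the same. For the geometry, the forecaster argued that C2 would have to be freed from C1 before it could take up H10, so it expected C2-C1 to be heavily stretched. H10 was expected to sit between C10 and C2. The forecaster inferred that such a stretched carbon-carbon bond would have given up a greater share of its order than the new contact to H10 would have gained.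

The energies are electronic energies at B3LYP-D3/TZVP in the gas phase, each side as the set optimised it, each molecule on its own: the energies and the saddle point come from the RGD1 data set, which assigned the saddle point to this reaction with a trained classifier and reports no path followed from it at a DFT level. Ours are the bond orders (Wiberg, IAO basis) and the IAO charges, at B3LYP-D3(BJ)/def2-SVP on the set's geometries.

Geometry of the eight-membered array: the optimised saddle point has lengths of 1.40 Å for H10-C2 and 1.72 Å for O9-H7 and 1.51 Å for C10-H10 and 1.04 Å for N7-H7 and 2.32 Å for C2-C1 at the transition state. For the carbon-carbon distance, the forecast of 2.20 Å for C2-C1 was 0.12 Å too short, which counts as a hit. The forecast of 1.45 Å for H10-C2 was 0.05 Å too long, which counts as a hit.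

How far has each bond come? On the carbon side, C2-C1 has made 71% of its change in bond order, and H10-C2 has made 50% of its change in bond order. Comparing these two directly: the forecast that C2-C1 would be further along than H10-C2 at the transition state holds: at the transition state, C2-C1 is further along than H10-C2; by the shares of their change, 71% for C2-C1 and 50% for H10-C2. The donor side of the H10 transfer is worth noting too: C10-H10 has made 58% of its change in bond order. The H7 transfer looks different, because N7-H7 has made 17% of its change in bond order, and O9-H7 has made 12% of its change in bond order. Against the cleavage, at the transition state, C2-C1 is further along than N7-H7. For the whole set, on average the several forming and breaking bonds stand at 42% of their change in bond order at the transition state, and this is a central transition state.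

Now the energies. The calculation gives a barrier of 76.6 kcal/mol above the separate reactants. On that height, the blind forecast of 85.0 kcal/mol for the barrier was 8.4 kcal/mol too high. Setting the two sides against each other yields a reaction energy that comes to 36.2 kcal/mol. The way back has a reverse barrier of 40.3 kcal/mol above the separate products. A second calculation, at the more reliable ωB97M-V/def2-TZVP//B3LYP-D3(BJ)/def2-SVP and with each molecule at its lowest located minimum, gives this step a forward barrier of 88.6 kcal/mol. That calculation also gives this step a reaction energy of +40.2 kcal/mol.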